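`N#CC[N:7]1[CH2:1][CH2:8][C:6]1=O>>N#CC[N:7]=[C:6]=O.[CH2:1]=[CH2:8]`

`CC[N:7]1[CH2:1][CH2:8][C:6]1=O>>CC[N:7]=[C:6]=O.[CH2:1]=[CH2:8]`

Each of the two reactions drawn here, read from left to right, is a [2+2] cycloreversion of a beta-lactam to an alkene and an isocyanate.

One change between the two structures: the group on N7 is cyanomethyl in the cyanomethyl member and ethyl in the ethyl member. The rest of the drawing is identical. Each reactant is a beta-lactam, a four-membered ring running N7, C1, C8, C6, with the carbonyl oxygen on C6. Both reactions do the same thing to that ring. Two ring bonds break, C8-C6 and C1-N7, and no bond forms between atoms that were unbonded. C8-C1 rises to a double bond, and N7-C6 rises to a double bond. So N7 is itself a reacting atom, and the changed group sits directly on it, its own atoms keeping their bonds. Products: ethene from C1 and C8, and an isocyanate holding N7, C6 and the oxygen, with the group still on N7: cyanomethyl isocyanate in the cyanomethyl member, ethyl isocyanate in the ethyl member.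

The numbers compared are barriers at B3LYP-D3(BJ)/def2-SVP in the gas phase; either member's barrier starts from the reactant at its lowest located minimum; two barriers that lie 1.0 kcal/mol or less apart count as too close to call; no structure is optimised anew for the other kind of energy: geometries and harmonic frequencies are those of B3LYP-D3(BJ)/def2-SVP; 298.15 K and 1 atm, ideal gas, are the conditions of the free energies.

In electronic energy one finds a barrier of 57.0 kcal/mol for the cyanomethyl member and of 58.6 kcal/mol for the ethyl member; the cyanomethyl member's is the lower by 1.6 kcal/mol.

For the cyanomethyl member the barrier in free energy is 52.7 kcal/mol, for the ethyl member it is 54.6 kcal/mol; the cyanomethyl member's is the lower by 1.9 kcal/mol.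

Going from electronic energy to free energy, the barrier of the cyanomethyl member moves by -4.3 kcal/mol, that of the ethyl member by -4.0 kcal/mol; the ethyl member's barrier less the cyanomethyl member's makes a gap of +1.6 kcal/mol before the change and of +1.9 kcal/mol after, a move of 0.3 kcal/mol.

Among 41 counted pairs that 32 reactions of the class form, barriers move by 4.2 kcal/mol in the median, gaps by 0.6 kcal/mol, each taken without its sign; in eight of ten pairs the gap moves by 1.0 kcal/mol at most; taken over the 12 pairs whose gap is called in electronic energy: the same order in free energy in 8, the other order in none, too close to call in 4; this pair is among those counted.

With a further pair of the class in view, the estimate of the gap in free energy is the gap in electronic energy, to within 1.0 kcal/mol in eight cases of ten; the barriers themselves move at least twice as far: 4.2 kcal/mol in the median against 0.6 kcal/mol; these numbers are on the change of the kind of energy alone, not on how true the harmonic treatment is.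

Worked on this pair: a move of 0.3 kcal/mol, within the allowance of 1.0 kcal/mol; the pair's order holds: the cyanomethyl member has the lower barrier in electronic energy and in free energy.

How often such an estimate holds was counted on some computed cases of the class; for further cases it may hold less often.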